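On seeing `C/[C:4](c1cccc([N+](=O)[O-])c1)=[S+:8]\[O-:3].FC(F)(F)[C:2]#[CH:5]>>C[C@:4]1(c2cccc([N+](=O)[O-])c2)[S:8][O:3][C:2](C(F)(F)F)=[CH:5]1`, the forecaster thought of a ring closing across the two molecules.

As drawn, from left to right, this step is a 1,3-dipolar cycloaddition of a sulfine (a thiocarbonyl oxide) to an alkyne.

Which atoms take part? Here partner A is `C/[C:4](=[S+:8]\[O-:3])c1cccc([N+](=O)[O-])c1`, which bears O3, C4 and S8, and partner B is `[CH:5]#[C:2]C(F)(F)F`, which bears C2 and C5. C4 carries a methyl group and a nitro-substituted benzene ring, C2 carries the trifluoromethyl group, and C5 is the terminal carbon of the alkyne with its hydrogen. Two bonds form, C4-C5 and O3-C2, and the five-membered ring of the product holds C4, S8, O3, C2 and C5.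

How long would the forming bonds be at the saddle point? The forecaster reasoned that the trifluoromethyl group on C2 would polarise the alkyne and make C5 the more electrophilic end. It expected C4 to pair naturally with C5 and expected C4-C5 to run ahead of O3-C2. It reasoned that C4 would become a quaternary centre and that this would keep C4-C5 from being very short. It expected O3-C2 to be noticeably the longer of the two.

What would the climb cost? The forecaster reasoned that the linear alkyne would have to bend. It reasoned that the new ring would close around an endocyclic double bond and that the sulfine would have to pay for distorting its bent geometry. From these costs the forecaster inferred a figure for the barrier.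

Where along the path would the transition state sit? The forecaster thought the forming bonds would still be long there and the framework only partly pyramidalised. The forecaster concluded that the transition state would be central.

Now the calculation. Does the path pause on the way? The saddle point has a single imaginary frequency of 438i cm-1, and the path runs in one stage.

What are the two lengths? The optimised structure has C4-C5 at 2.26 Å at the transition state. The forecast of 2.22 Å for C4-C5 is 0.04 Å shorter than the calculated value and counts as a hit. The other forming bond comes with O3-C2 at 2.09 Å. The forecast of 2.48 Å for O3-C2 is 0.39 Å longer than the calculated value. The product carries C4-C5 at 1.52 Å at the product end of the path and O3-C2 at 1.35 Å.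

How far have these bonds come? In what follows, by bond order is meant the Wiberg bond order in the IAO basis, by charge the IAO charge, at B3LYP-D3(BJ)/def2-SVP. The saddle point carries a C4-C5 bond order of 0.32 at the transition state and an O3-C2 bond order of 0.31. C4-C5 stands at 31% of its change in bond order, and O3-C2 stands at 28% of its change in bond order. On average the two forming bonds stand at 30% of their change in bond order. The blind forecast that the transition state would be central does not hold: this is an early transition state.

What has happened inside the partners by then? The calculation has a C4-S8 bond order of 1.26 at the transition state, a C5-C2 bond order of 2.48 and an S8-O3 bond order of 1.15.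

Has charge moved between the two molecules? Partner A has given up 0.04 e of charge at the transition state, and partner B has taken up 0.04 e of charge at the transition state.

What of the frontier orbitals? The gap from the HOMO of partner B to the LUMO of partner A at B3LYP-D3(BJ)/def2-SVP, 5.9 eV, is smaller than the gap from the HOMO of partner A to the LUMO of partner B at B3LYP-D3(BJ)/def2-SVP, 6.3 eV.

What does the deformation of each partner cost? Energies come next, and energies are given in enthalpy at ωB97M-V/def2-TZVP//B3LYP-D3(BJ)/def2-SVP in the gas phase, unless something else is named, and a barrier is counted from the separated molecules. The electronic distortion energy of partner A at B3LYP-D3(BJ)/def2-SVP in the gas phase, 13.2 kcal/mol, is larger than that of partner B, 10.0 kcal/mol. Set against that stands an electronic interaction energy of -12.3 kcal/mol between the two distorted partners at the transition state at B3LYP-D3(BJ)/def2-SVP in the gas phase.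

What does the whole step deliver? Between its two sides the calculation places a -49.3 kcal/mol reaction energy in enthalpy between the separate, relaxed molecules of the two sides at ωB97M-V/def2-TZVP//B3LYP-D3(BJ)/def2-SVP in the gas phase.

How high, then, is the climb? The first figure is a barrier in electronic energy above the separated molecules at B3LYP-D3(BJ)/def2-SVP in the gas phase that comes to 10.8 kcal/mol. Next comes a barrier in enthalpy above the separated molecules at ωB97M-V/def2-TZVP//B3LYP-D3(BJ)/def2-SVP in the gas phase that comes to 20.0 kcal/mol. The blind forecast of 23.0 kcal/mol for the barrier in enthalpy above the separated molecules at ωB97M-V/def2-TZVP//B3LYP-D3(BJ)/def2-SVP in the gas phase lies 3.0 kcal/mol over the calculated value.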